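How high is the barrier of this step, `C[C:9](=[O:1])/[CH:7]=[CH:2]/Cl.c1coc([CH:5]=[CH2:3])c1>>C[C:9]1=[CH:7][C@@H:2](Cl)[CH2:3][C@H:5](c2ccco2)[O:1]1`, and what does its transition state look like?

A blind forecaster thought first of C2, which the carbonyl and the chlorine should make the most electrophilic site of its chain. As drawn, from left to right, this step is a hetero-Diels-Alder reaction of a heterodiene with an alkene. Partner A is `C[C:9](=[O:1])/[CH:7]=[CH:2]/Cl`, which bears O1, C2, C7 and C9, and partner B is `[CH2:3]=[CH:5]c1ccco1`, which bears C3 and C5.

Take your time with the drawing now; the rest of the answer is read from it. In partner A, C9 carries the methyl group and O1, C9 is joined to C7, C7 is double-bonded to C2, and C2 carries the chlorine. In partner B, C5 carries the furan ring and is double-bonded to C3. Two bonds form: C2-C3 and O1-C5. They close a ring of six atoms, O1, C9, C7, C2, C3 and C5, with the chlorine still on C2 and the furan ring still on C5. In the product C7-C9 rises to a double bond, while C2-C7, C9-O1 and C3-C5 each drop to a single bond.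

The forecaster reasoned that the furan ring would donate into the vinyl group. That should make C3 the nucleophilic end of partner B. The forecaster expected C5 to tolerate developing positive charge best, because the furyl group should stabilise it. The pairing of C2 with C3 should then lead, and O1-C5 should trail. The forecaster argued that bonding at an oxygen lone pair should come later and at a longer distance. The forecaster expected a short C2-C3 at the transition state, with O1-C5 clearly longer. The forecaster judged that the match between the partners should hold the barrier down. The forecaster assumed that the functional would bind the complex fairly fully. The forecaster concluded that a quite exothermic step with such uneven bonding should have an early transition state.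

Now the calculation. You asked about the look of the transition state, and two kinds of number describe it: lengths and bond orders. The lengths come first.

The optimised saddle point has C2-C3 at 1.95 Å at the transition state. The forecast of 2.05 Å for C2-C3 is 0.10 Å longer than the calculated value and counts as a hit. At the carbon-oxygen contact the calculation locates O1-C5 at 2.36 Å. The forecast of 2.55 Å for O1-C5 is 0.19 Å longer than the calculated value. For scale, take C2-C3 at 1.52 Å at the product end of the path and O1-C5 at 1.43 Å.

How far have the bonds come? One convention is needed here: the charges are IAO charges and the bond orders are of Wiberg's kind, in the IAO basis, at B3LYP-D3(BJ)/def2-SVP. The two new bonds show a C2-C3 bond order of 0.53 at the transition state and an O1-C5 bond order of 0.18. C2-C3 stands at 53% of its change in bond order, and O1-C5 stands at 19% of its change in bond order. The two forming bonds have made 36% of their change in bond order on average. The blind forecast that the transition state would be early holds: the saddle point is early. At the transition state, O1-C5 is less advanced than C2-C3. The pair shows a synchronicity of 0.53 at the transition state. Along the path C2-C3 changes before O1-C5, and along the path the bonds change in one stage.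

And the bonds of the old skeleton? The saddle point carries a C7-C9 bond order of 1.29 at the transition state, a C2-C7 bond order of 1.35 and a C9-O1 bond order of 1.55. On the vinyl side stands a C3-C5 bond order of 1.38.

Which way has charge moved between the two molecules? Partner A has taken up 0.23 e of charge at the transition state, and partner B has given up 0.23 e of charge at the transition state. At the oxygen, compare O1 with a charge of -0.42 e at the reactant end of the path with O1 with a charge of -0.48 e at the transition state. At its carbon partner, compare C5 with a charge of -0.14 e at the reactant end of the path with C5 with a charge of -0.06 e at the transition state.

That leaves your first question, the height of the climb. Here the level is M06-2X/def2-TZVP//B3LYP-D3(BJ)/def2-SVP in the gas phase, energies are told in electronic energy and a barrier is measured from the complex of the two partners, save where something else is named. Bending each partner into its saddle-point shape has a price: the electronic distortion energy of partner A at B3LYP-D3(BJ)/def2-SVP in the gas phase, 18.9 kcal/mol, is larger than that of partner B, 9.2 kcal/mol. Against that price stands an electronic interaction energy of -13.3 kcal/mol between the two distorted partners at the transition state at B3LYP-D3(BJ)/def2-SVP in the gas phase. One height to note is a barrier of 14.7 kcal/mol at B3LYP-D3(BJ)/def2-SVP in the gas phase, in electronic energy, above the separated molecules. The step as a whole comes to a reaction energy of -25.7 kcal/mol at M06-2X/def2-TZVP//B3LYP-D3(BJ)/def2-SVP in the gas phase, in electronic energy, between the minima at the two ends of the path. The height that answers you is a barrier of 25.3 kcal/mol at M06-2X/def2-TZVP//B3LYP-D3(BJ)/def2-SVP in the gas phase, in electronic energy, above the complex of the two partners. The blind forecast of 19.0 kcal/mol for the barrier in electronic energy above the complex of the two partners at M06-2X/def2-TZVP//B3LYP-D3(BJ)/def2-SVP in the gas phase lies 6.3 kcal/mol under the calculated value.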